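Which bonds have to be made and broken in `C[C@@]1(C=O)C[C@H:3]2[N:4]=[N:9][C@:5]1(C)[N:2]=[N:6]2>>C[C@@]1(C=O)C[CH:3]=[N:4][N:9]=[C:5]1C.[N:6]#[N:2]`?

The step drawn here, read from left to right, is a retro-Diels-Alder loss of dinitrogen from the bicyclic adduct of an azine and an alkene.

What does the reactant hold at the reacting atoms? It is a bicyclic molecule with C3 and C5 as bridgehead carbons. Three bridges of two atoms each join them: N4 and N9, linked by a double bond; N2 and N6, also linked by a double bond; and a bridge of two carbons. C3 bears one hydrogen and the methylene carbon of the carbon bridge. C5 bears a methyl group and the quaternary carbon of that bridge, which carries a methyl group and an aldehyde group.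

Which bonds change? C5-N2 and N6-C3 break, and the drawing marks no bond as forming between atoms that were apart. N2-N6 rises to a triple bond, and this pair leaves as `N#N`. C5-N9 rises to a double bond, C3-N4 rises to a double bond, and N4-N9 drops to a single bond.

What is new in the other product? `C[C:5]1=[N:9][N:4]=[CH:3]C[C@@]1(C)C=O` has one six-membered ring in place of the bicyclic frame, and each of C3 and C5 now bears a single nitrogen neighbour.

The geometries come from B3LYP-D3(BJ)/def2-SVP; the barriers, electronic energies in the gas phase, count from the reactant at its lowest located minimum. From B3LYP-D3(BJ)/def2-SVP to B3LYP-D3(BJ)/def2-TZVP this step's barrier goes from 10.0 kcal/mol to 8.7 kcal/mol: by -1.3 kcal/mol. Eight of ten of the 376 steps of its class computed alike show a move between -1.5 kcal/mol and -1.1 kcal/mol, with a median of -1.3 kcal/mol: this step lies inside that span. What carries over to a next step computed alike is the barrier at B3LYP-D3(BJ)/def2-SVP plus the class's median, with an allowance of 0.2 kcal/mol, as an estimate of the barrier at B3LYP-D3(BJ)/def2-TZVP: in the class itself that held for eight of ten or more of the steps. If nothing is added, this step's barrier at B3LYP-D3(BJ)/def2-SVP is 1.3 kcal/mol off the one at B3LYP-D3(BJ)/def2-TZVP; the class's median added gives a sum of 8.7 kcal/mol, 0.0 kcal/mol away: within the allowance. This step belongs to the 376 steps counted.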